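In the reaction `OC/[CH:4]=[CH:3]/[CH2:6][O:7][C:9](C(F)(F)F)=[NH:1]>>OC[C@@H:4]([NH:1][C:9](C(F)(F)F)=[O:7])[CH:3]=[CH2:6]`, a hydroxymethyl group sits on C4, one end of the C3-C4 double bond, and the methylene carbon C6 sits on C3. From C6 the chain runs through the oxygen O7 to the imidate carbon C9, which carries the trifluoromethyl group and the imine nitrogen N1, and N1 bears one hydrogen. The reactant is an open-chain trifluoroacetimidate with a hydroxyl group at the far end of its allyl part, and the product is an isomer of it, a secondary trifluoroacetamide. At the saddle point the atoms N1, C9, O7, C6, C3 and C4 form a ring of six atoms, in the chair shape. In this one step N1-C4 forms and O7-C6 breaks. C3-C4 drops to a single bond and C6-C3 rises to a double bond, which makes C6 the methylene end of a new vinyl group. N1-C9 drops to a single bond and C9-O7 rises to a double bond, and O7 is now the amide carbonyl oxygen. C4 is now a stereocentre, drawn with one configuration, and bears the amide nitrogen N1 and the vinyl group.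

Of this reaction's class 33 reactions are computed by us and summarised on a card (the numbers of one class's reactions, counted together); each is, as drawn, a [3,3]-sigmatropic rearrangement of an allylic imidate to an amide (the Overman type); all of them start from an allyl trifluoroacetimidate with a group on the middle carbon, or an (E) or (Z) group on the far end carbon of the allyl part, or an allyl trichloroacetimidate with an (E) group on the far end carbon of the allyl part; of each the card counts the path that passes through a chair-shaped saddle point. A barrier counts from the minimum at the reactant end of the path; all energies are electronic, at ωB97M-V/def2-TZVP//B3LYP-D3(BJ)/def2-SVP in the gas phase. The card's median barrier is 34.1 kcal/mol, and eight of ten of its barriers lie between 27.9 kcal/mol and 38.6 kcal/mol. For a member left out, the estimate by the others' median lies 3.8 kcal/mol from its calculated barrier on the mean; it comes within two kcal/mol for 33% of the members. Without this reaction in the count the card's median, its estimate, is 33.8 kcal/mol. Computed for this reaction itself, the barrier is 34.5 kcal/mol. Against the card's middle eight tenths this barrier lies inside the span. Estimate and calculation lie 0.7 kcal/mol apart, the estimate too low; on the mean the card errs by 3.8 kcal/mol, so this miss is the smaller. At the saddle point, N1-C4: between 2.18 Å and 2.26 Å in eight of ten of the card's reactions, 2.22 Å by the card's estimate, 2.25 Å in the calculation; O7-C6: between 1.96 Å and 2.05 Å in eight of ten of the card's reactions, 2.01 Å by the card's estimate, 2.04 Å in the calculation.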